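`CC(C)/[CH:8]=[S+:9]/[O-:1].CN(C)C(=O)[CH:2]=[CH2:4]>>CC(C)[C@@H:8]1[S:9][O:1][CH2:4][C@H:2]1C(=O)N(C)C`

`CC(C)/[CH:8]=[S+:9]/[O-:1].c1cc([CH:2]=[CH2:4])co1>>CC(C)[C@H:8]1[S:9][O:1][CH2:4][C@@H:2]1c1ccoc1`

Each of the two reactions drawn here, read from left to right, is a 1,3-dipolar cycloaddition of a sulfine (a thiocarbonyl oxide) to an alkene.

Both the dimethylcarbamoyl member and the 3-furyl member start from one and the same sulfine, `CC(C)/[CH:8]=[S+:9]/[O-:1]`, in which C8 carries an isopropyl group and one hydrogen and is doubly bonded to S9, a formally positive sulfur that holds the formally negative oxygen O1. The three atoms C8, S9 and O1 make up the dipole. The partner in each case is a monosubstituted alkene with the double bond C2-C4: C4 is a bare methylene end, and C2 carries one hydrogen and the group. In both reactions two new bonds form, C8-C2 and O1-C4, and no bond of the drawing breaks; C8-S9 and C2-C4 each drop to a single bond. The one change lies in the group on C2. In the dimethylcarbamoyl member, `[CH2:4]=[CH:2]C(=O)N(C)C`, that group is a carbonyl carbon bearing a dimethylamino nitrogen; in the 3-furyl member, `[CH2:4]=[CH:2]c1ccoc1`, it is a furan ring joined through its carbon next but one to the ring oxygen. Either way the group stands directly on a reacting atom, one that gains a bond. Each product, `CC(C)[C@@H:8]1[S:9][O:1][CH2:4][C@H:2]1C(=O)N(C)C` and `CC(C)[C@H:8]1[S:9][O:1][CH2:4][C@@H:2]1c1ccoc1`, is a saturated five-membered ring running C8, S9, O1, C4, C2, with the isopropyl group on C8 and the varied group on C2, both stereocentres, and no formal charges.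

No structure is optimised anew for either level: the geometries are those of B3LYP-D3(BJ)/def2-SVP; gaps of 1.0 kcal/mol or less are left uncalled; both members' barriers are counted from the separated molecules; every barrier below is an electronic energy in the gas phase. The members are compared by their exo transition states, and the endo ones are left out.

The dimethylcarbamoyl member comes to a barrier of 17.4 kcal/mol at B3LYP/def2-SVP, the 3-furyl member to one of 19.5 kcal/mol: the two lie 2.1 kcal/mol apart, and the dimethylcarbamoyl member has the lower barrier.

At B3LYP-D3(BJ)/def2-SVP, the dimethylcarbamoyl member has a barrier of 5.6 kcal/mol and the 3-furyl member one of 9.3 kcal/mol; the dimethylcarbamoyl member's is the lower by 3.7 kcal/mol.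

Going from B3LYP/def2-SVP to B3LYP-D3(BJ)/def2-SVP, the barrier of the dimethylcarbamoyl member moves by -11.8 kcal/mol, that of the 3-furyl member by -10.2 kcal/mol; the gap, the 3-furyl member's barrier less the dimethylcarbamoyl member's, goes from +2.1 kcal/mol to +3.7 kcal/mol: a move of 1.6 kcal/mol.

For the 436 pairs counted in this class, which 356 reactions make up, barriers move by 10.2 kcal/mol in the median, gaps by 0.6 kcal/mol, each taken without its sign; in eight of ten pairs the gap moves by 1.1 kcal/mol at most; where the gap is called at B3LYP/def2-SVP, in 280 pairs, the order holds at B3LYP-D3(BJ)/def2-SVP in 250, turns in none and is too close to call in 30; this pair is one of those counted.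

As for a further pair of this class, the gap at B3LYP/def2-SVP carries over to B3LYP-D3(BJ)/def2-SVP as it is, within 1.1 kcal/mol in eight cases of ten; a barrier by itself moves by 10.2 kcal/mol in the median, at least twice as far as a gap (0.6 kcal/mol); these numbers are on the change of level alone, not on how true either level is.

With 1.6 kcal/mol, the move of this pair's gap lies beyond the 1.1 kcal/mol that eight of ten keep; the dimethylcarbamoyl member has the lower barrier at B3LYP/def2-SVP and at B3LYP-D3(BJ)/def2-SVP alike: the order holds.

How often such an estimate holds was counted on some computed cases of the class; for further cases it may hold less often.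

The def2-SVP basis is too small for the bonds of oxidised sulfur. Outside that comparison, on the same geometries, the more reliable ωB97M-V/def2-TZVP gives barriers of 17.8 kcal/mol for the dimethylcarbamoyl member and 20.6 kcal/mol for the 3-furyl member.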